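In the step `CO[C:3]1=[N:5][C@@H:2](c2ccc(Br)cc2)[CH2:8]1>>CO[C:3](/[N:5]=[CH:2]\c1ccc(Br)cc1)=[CH2:8]`, a methoxy group sits on C3 and a para-bromophenyl group on C2, and each stays on its carbon in the product. C2 also bears one hydrogen and is the stereocentre of the reactant. C8 is a methylene carbon bonded to both C2 and C3, and N5 lies between C2 and C3, with a double bond to C3. The reactant is thus a four-membered ring of three carbons and one nitrogen, and the benzene ring of the bromophenyl group is a substituent on it. In the product C8, C3, N5 and C2 stand in an open chain, and the benzene ring is the one ring left.

Going round the four-membered ring of the drawing, each of its four bonds differs between the two structures. C8-C2 breaks, and this is the one connection that is lost. Every other pair of bonded atoms in the reactant is still bonded in the product, and no new connection appears. C8-C3 rises to a double bond, with C8 as the methylene end of the product. N5-C2 rises to a double bond, which joins the nitrogen to the carbon that carries the bromophenyl group. C3-N5 drops to a single bond, and it stands between the two double bonds of the product. No hydrogen moves: C8 has two hydrogens on both sides of the arrow and C2 has one. C2 is no stereocentre in the product, where it is a doubly bonded carbon. What remains is the height of the barrier to this ring opening.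

No structure was relaxed in a solvent: each number there rests on single points at the gas-phase geometries and is set against the gas phase; energies are electronic, at B3LYP-D3(BJ)/def2-SVP, the barrier counted from the minimum at the reactant end of the path; 0.5 kcal/mol or less counts as about the same. The calculation assigns the ring opening a barrier of 36.6 kcal/mol in the gas phase. The conductor-like model raises the barrier by 0.2 kcal/mol in acetonitrile and raises it by 0.1 kcal/mol in toluene: both count as about the same as in the gas phase. SMD raises the barrier by 1.2 kcal/mol in acetonitrile and raises it by 1.2 kcal/mol in toluene. For toluene SMD leaves the barrier 1.1 kcal/mol above the conductor-like model's, the larger of the two gaps between the models. The charges are IAO charges. The labelled atoms are C2, C3, N5 and C8, which form the ring of the reactant as drawn, and at them C8-C2 breaks, C8-C3 rises to a double bond, N5-C2 rises to a double bond and C3-N5 drops to a single bond. The labelled atoms bear about as much charge, whatever its sign, at the transition state as at the reactant end of the path. Take 100 steps computed alike whose labelled atoms bear about as much charge, signs aside, at the transition state: acetonitrile in the conductor-like model lowers the barrier in 48 of them, leaves it about the same in 35 and raises it in 17; this step is among the 35 with about the same barrier; in SMD acetonitrile raises this step's barrier.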